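`CC(C)(C)C[CH2:1][C:9](=O)[CH:8]=[N+:3]=[N-:6]`

Which of the bonds C1-C8, C1-C9 and C8-N3 are made and which are broken in the step `CC(C)(C)C[CH2:1][C:9](=O)[CH:8]=[N+:3]=[N-:6]>>CC(C)(C)C[CH2:1][CH:8]=[C:9]=O.[N:3]#[N:6]`, and where does this step stand in its class?

The step drawn here, read from left to right, is a Wolff rearrangement.

C1-C8 is the new bond on the product side; C1-C9 and C8-N3 are gone. The reactant is an open-chain diazo ketone. C9 is its carbonyl carbon, bonded to the oxygen, to the methylene carbon C1 and to C8. C1 carries a second methylene group, and that group bears a tert-butyl group. C8 bears one hydrogen and the diazo unit, in which N3 stands next to C8 with a formal positive charge and N6 stands at the end with a formal negative charge. On the product side there are two separate molecules, both free of formal charges. One is a ketene: C1 leaves C9 and passes to C8, which bears C1 and its hydrogen, and C9-C8 rises to a double bond. C9 ends up bonded to C8 and the oxygen alone. The other product is dinitrogen, the pair N3 and N6 set free from C8, with N3-N6 drawn as a triple bond where the reactant has a double bond.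

Each reaction energy is taken between the separate, relaxed molecules of the two sides; one set of geometries, optimised at B3LYP-D3(BJ)/def2-SVP, serves both levels; the energies are electronic, in the gas phase. For this step the calculation gives a reaction energy of -31.0 kcal/mol at M06-2X/def2-TZVP and of -32.3 kcal/mol at ωB97M-V/def2-TZVP, a shift of -1.3 kcal/mol. Over 110 counted steps of this class, shifts run from -1.6 kcal/mol to -1.2 kcal/mol in eight cases of ten, with a median of -1.4 kcal/mol; this step is among those counted and lies inside that span. Given a further step of the class, take 1.4 kcal/mol off its reaction energy at M06-2X/def2-TZVP to estimate the one at ωB97M-V/def2-TZVP, with a margin of 0.2 kcal/mol (how far the span above reaches from its median); the margin is on the shift between the two levels alone, not on how accurate either level is. Worked on this step, -31.0 kcal/mol less 1.4 kcal/mol makes -32.4 kcal/mol; at ωB97M-V/def2-TZVP the calculation gives -32.3 kcal/mol; 0.1 kcal/mol apart, inside the margin.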